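`[CH:1]#[N+:8][O-:6].CN(C)[C:9]#[N:5]`

What has to be made and broken at C1, N5, O6 and C9 in `[CH:1]#[N+:8][O-:6].CN(C)[C:9]#[N:5]>>CN(C)[c:9]1[o:6][n:8][cH:1][n:5]1`?

The step drawn here, read from left to right, is a 1,3-dipolar cycloaddition of a nitrile oxide to a cyano group.

Which atoms does each molecule bring? The nitrile oxide brings the chain C1, N8, O6: C1 carries one hydrogen and a triple bond to N8, N8 bears a formal positive charge, and O6, singly bonded to N8, bears a formal negative charge. In the other molecule, C9 carries a dimethylamino group and a triple bond to N5.

Which bonds are new? Two bonds form: C1-N5 joins the carbon end of the nitrile oxide to the cyano nitrogen, and O6-C9 joins its oxygen to the cyano carbon.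

What does the product look like? O6, N8, C1, N5 and C9 make up a five-membered ring with no formal charges, and C1-N8 and N5-C9 are its double bonds in a localised drawing.

Every barrier is taken from the separated molecules; every barrier here is an electronic energy at B3LYP-D3(BJ)/def2-SVP; no structure was relaxed in a solvent model: each such model acts on the gas-phase geometries as they are.

From the gas phase to a conductor-like polarizable continuum model of acetonitrile this step's barrier goes from 10.9 kcal/mol to 15.4 kcal/mol: the change of medium shifts the barrier by +4.5 kcal/mol.

Taking the 66 counted steps of the class together, the median shift of the barrier is +3.7 kcal/mol; eight of ten lie between +2.7 kcal/mol and +5.1 kcal/mol; this step belongs to those counted and lies within that span.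

When a further step of the class is taken up, the estimate of the barrier in the conductor-like model of acetonitrile is the value in the gas phase plus 3.7 kcal/mol; the margin on that is 1.4 kcal/mol, the farthest that the span runs from its median; such a margin leaves the continuum model's own error aside.

With this step's own numbers the rule reads 10.9 kcal/mol plus 3.7 kcal/mol, or 14.6 kcal/mol, and the calculation in the conductor-like model of acetonitrile has 15.4 kcal/mol, so that 0.8 kcal/mol lies between the two, inside the margin; without the 3.7 kcal/mol of the rule the gap is 4.5 kcal/mol.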